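The question is how high the barrier of the step `N#Cc1cccc([CH2:6][CH2:8][O:4][CH:5]=[O:7])c1>>N#Cc1cccc([CH:6]=[CH2:8])c1.[O:4]=[CH:5][OH:7]` is, how long the changing bonds are at its transition state, and where along the path that transition state stands.

The forecaster pictured a single cyclic movement of the reacting atoms. As drawn, from left to right, this step is an ester pyrolysis (syn elimination of an acid from a carboxylic or carbonic ester). In `N#Cc1cccc([CH2:6][CH2:8][O:4][CH:5]=[O:7])c1` an aryl ring bearing a cyano group stands on C6, C6 is joined to C8, and C8 carries the formate group through O4. The cyano group stands meta to the side chain. C6 holds H6, O4 is joined to C5, and C5 is double-bonded to O7, so the atoms H6, C6, C8, O4, C5 and O7 can close into a ring. H6-O7 forms; H6-C6 and C8-O4 break. C6-C8 rises to a double bond, O4-C5 rises to a double bond, and C5-O7 drops to a single bond. The products are the alkene `C=Cc1cccc(C#N)c1` and the acid `O=CO`.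

For the barrier, the forecaster weighed the groups one by one. The forecaster reasoned that the aryl ring on C6 would weaken the carbon-hydrogen bond and would conjugate with the growing double bond. It reasoned that the cyano group would stabilise by induction any negative character at C6 and would help slightly. The formate oxygen O7 was expected to be a somewhat poorer base and to raise the barrier a little. The forecaster argued that a strong carbon-oxygen bond and a carbon-hydrogen bond would both have to stretch in the ring, and that these two stretches would set the size of the barrier.

For the geometry, the forecaster expected C8-O4 to be strongly elongated at the transition state since its cleavage should run ahead of the hydrogen transfer. The forecaster expected H6-O7 to be longer than a normal hydroxyl bond yet already substantially formed. The forecaster reasoned that the bond changes would stand at a similar stage and that the ring would be balanced. The forecaster concluded that the transition state would sit centrally along the path.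

The energies come next. What follows is electronic energy at ωB97M-V/def2-TZVP on geometries from B3LYP-D3(BJ)/def2-SVP in the gas phase wherever nothing else is named, with each barrier counted from the minimum at the reactant end of the path. Overall the step carries an 8.9 kcal/mol reaction energy in electronic energy between the minima at the two ends of the path at ωB97M-V/def2-TZVP//B3LYP-D3(BJ)/def2-SVP in the gas phase. The climb to the saddle point comes out as a barrier of 48.7 kcal/mol in electronic energy above the minimum at the reactant end of the path at ωB97M-V/def2-TZVP//B3LYP-D3(BJ)/def2-SVP in the gas phase. The blind forecast of 42.0 kcal/mol for the barrier in electronic energy above the minimum at the reactant end of the path at ωB97M-V/def2-TZVP//B3LYP-D3(BJ)/def2-SVP in the gas phase lies 6.7 kcal/mol under the calculated value.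

Then the bond lengths, starting with the bond to the ester oxygen. In the calculation C8-O4 runs from a C8-O4 distance of 1.44 Å at the reactant end of the path to a C8-O4 distance of 1.90 Å at the transition state. The forecast of 2.00 Å for C8-O4 is 0.10 Å longer than the calculated value and counts as a hit.

The hydrogen is the next thing to follow. H6-C6 runs from an H6-C6 distance of 1.10 Å at the reactant end of the path to an H6-C6 distance of 1.38 Å at the transition state. On the receiving oxygen the new bond ends at an H6-O7 distance of 0.98 Å at the product end of the path, and the optimised saddle point has an H6-O7 distance of 1.25 Å at the transition state. The forecast of 1.30 Å for H6-O7 is 0.05 Å longer than the calculated value and counts as a hit.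

What moves at the saddle point? The path has a single stage, and its saddle point carries a single imaginary frequency of 1622i cm-1. Of the stretching of the three forming and breaking bonds in the imaginary mode, H6-O7 makes up 49%; of the stretching of the three forming and breaking bonds in the imaginary mode, H6-C6 makes up 51%; of the stretching of the three forming and breaking bonds in the imaginary mode, C8-O4 makes up 1%.

The electrons come last. By bond order is meant the Wiberg bond order in the IAO basis, by charge the IAO charge, at B3LYP-D3(BJ)/def2-SVP. The bond to O7 stands with an H6-O7 bond order of 0.41 at the transition state. The bond order of H6-C6 at the transition state, 0.40, and that of C8-O4, 0.44, are about the same. Elsewhere in the ring the computed structure has a C6-C8 bond order of 1.31 at the transition state, an O4-C5 bond order of 1.48 and a C5-O7 bond order of 1.45.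

How far has each bond come? H6-O7 has covered 52% of the way to its product bond order; H6-C6 has covered 58% of the way to its product bond order; C8-O4 has covered 52% of the way to its product bond order. By this measure, the forecaster's guess that C8-O4 cleavage would run ahead of the hydrogen transfer does not hold. On average the three forming and breaking bonds stand at 54% of their change in bond order. On the place of the saddle point along the path, the blind forecast that the transition state would be central holds: the saddle point is central.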